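Look at the drawing with me: `Br[C:6]#[N+:7][O-:2].FC(F)(F)/[N:1]=[CH:4]/c1ccccc1>>FC(F)(F)[N:1]1[C:6](Br)=[N:7][O:2][C@H:4]1c1ccccc1`. A bromine sits on C6, N7 bears the formal positive charge, and O2, bonded to N7, bears the formal negative charge. In the other molecule, a trifluoromethyl group sits on N1, while a phenyl group and a hydrogen sit on C4.

The step drawn here, read from left to right, is a 1,3-dipolar cycloaddition of a nitrile oxide to an imine.

Partner A is `[O-:2][N+:7]#[C:6]Br`, which bears O2, C6 and N7, and partner B is `FC(F)(F)/[N:1]=[CH:4]/c1ccccc1`, which bears N1 and C4. What has to happen? Two bonds form, C6-N1 and O2-C4. N1-C4 drops to a single bond, and C6-N7 drops from a triple to a double bond. The product holds a ring of five atoms. You should now ask three things. How far have the new bonds come at the transition state? Which partner gives electrons? What does it cost to bend each partner into shape?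

Take the geometry at the saddle point. The optimised structure has C6-N1 at 2.05 Å and O2-C4 at 2.31 Å at the transition state. For comparison, the product has a C6-N1 distance of 1.41 Å at the product end of the path and an O2-C4 distance of 1.43 Å. To put this on a scale, we need a definition: by bond order is meant the Wiberg bond order in the IAO basis, by charge the IAO charge, at B3LYP-D3(BJ)/def2-SVP. How far has each new bond come? C6-N1 stands at 31% of its change in bond order at the transition state, and O2-C4 stands at 22% of its change in bond order. And the drawn double bond of partner B? You find an N1-C4 bond order of 1.54. Where does that place the saddle point on the path? The saddle point is early, and the path runs in one stage.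

Now the electrons. Who gives? Partner B has given up 0.03 e of charge at the transition state, and partner A has taken up 0.03 e of charge at the transition state.

Next come the energies. The level is ωB97M-V/def2-TZVP//B3LYP-D3(BJ)/def2-SVP in the gas phase and the energies are given in free energy (harmonic, 1 atm), unless something else is named; a barrier is counted from the complex of the two partners. What does the bending cost? The electronic distortion energy of partner A at B3LYP-D3(BJ)/def2-SVP in the gas phase, 18.5 kcal/mol, is larger than that of partner B, 3.2 kcal/mol. Once the two distorted partners meet, the calculation finds an electronic interaction energy of -16.2 kcal/mol between the two distorted partners at the transition state at B3LYP-D3(BJ)/def2-SVP in the gas phase.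

How high is the climb, then? The calculation gives a 19.2 kcal/mol barrier in free energy (harmonic, 1 atm) above the complex of the two partners at ωB97M-V/def2-TZVP//B3LYP-D3(BJ)/def2-SVP in the gas phase. And where does the step end? It closes with a reaction energy in free energy (harmonic, 1 atm) between the minima at the two ends of the path at ωB97M-V/def2-TZVP//B3LYP-D3(BJ)/def2-SVP in the gas phase that comes to -29.8 kcal/mol.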